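`N1C(=O)O[C@H](COC(=O)CCC)[C@H]1C[N:3]1CCN(CC1)c1ccccc1.[CH3:4][Br:8]`

The bonds at issue are N3-C4 and C4-Br8, in the step drawn as `N1C(=O)O[C@H](COC(=O)CCC)[C@H]1C[N:3]1CCN(CC1)c1ccccc1.[CH3:4][Br:8]>>C1(=O)O[C@H](COC(=O)CCC)[C@H](N1)C[N+:3]1([CH3:4])CCN(c2ccccc2)CC1.[Br-:8]`: N3-C4 forms and C4-Br8 breaks. What happens here is an SN2 attack on an alkyl halide by a tertiary amine. N3 is one of the two nitrogens of a six-membered ring, and the other nitrogen of that ring bears a phenyl group. Outside the ring, N3 carries a methylene group that joins it to a five-membered cyclic carbamate, and the neighbouring ring carbon of the carbamate holds a butanoate ester through a second methylene group. N3 bears no hydrogen: it has three carbon neighbours in the substrate and four in the product, where it has a formal positive charge. C4 is the carbon of a methyl group, with three hydrogens and Br8 as its neighbours in the bromomethane and three hydrogens and N3 in the product. Br8 appears among the products as bromide, with a formal negative charge. The ester, the carbamate and the phenyl-bearing nitrogen are drawn unchanged on both sides.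

How long are the two bonds where each is a plain single bond? The bromomethane has C4-Br8 measuring 1.94 Å in the path's first minimum, and the product has N3-C4 measuring 1.50 Å at the end of the path. How long are they at the saddle point, and does Br8 stand opposite N3 across C4? The transition state has lengths of 1.96 Å for N3-C4 and 2.45 Å for C4-Br8 at the saddle point and an angle N3-C4-Br8 of 178° in the transition structure. What are the bond orders in that same structure? Here bond orders (Wiberg) and charges were taken from GFN2-xTB. The saddle point has an N3-C4 bond order of 0.36 in the transition structure and a C4-Br8 bond order of 0.58. Which partner gives electrons to the other? The substrate has given up charge at the transition state, and the bromomethane has taken up charge at the saddle point.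

How high does the barrier lie? Both geometries and energies come from OrbMol v2 (a neural network potential). One convention applies here: gas-phase electronic energy is meant, counted from the complex of both partners, save where noted. The computation finds a 29.3 kcal/mol barrier for this step. The path began from one initial conformer. The potential was fitted to ωB97M-V/def2-TZVPD.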